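`O=C[C@H]1[C@H](c2ccccc2)[C@@H:3]2[CH:8]=[CH:4][C@H:6]1[C:9](=O)[O:2]2>>O=[C:9]=[O:2].O=C[C@H]1[C@H](c2ccccc2)[CH:3]=[CH:8][CH:4]=[CH:6]1`

`O=C[C@H]1[C@H](Cl)[C@@H:3]2[CH:8]=[CH:4][C@H:6]1[C:9](=O)[O:2]2>>O=[C:9]=[O:2].O=C[C@H]1[C@H](Cl)[CH:3]=[CH:8][CH:4]=[CH:6]1`

The two reactions drawn here belong to one class: read from left to right, each is a retro-Diels-Alder loss of carbon dioxide from the bicyclic adduct of a 2-pyrone and an alkene.

The single change between the two structures is one substituent: the phenyl member carries a phenyl group where the chloro member carries a chlorine atom. Each reactant is a bridged lactone with bridgehead carbons C3 and C6, linked by three bridges of two atoms each. One bridge is the alkene of C8 and C4. A second is the lactone unit: C9, which bears the carbonyl oxygen and is bonded to C6, and O2, which is bonded to C3. The third is a saturated pair of unlabelled carbons. One of these is bonded to C6 and bears a formyl group; the other is bonded to C3 and bears the varied group. That carbon keeps all of its bonds through the reaction, and it stands next to C3, an atom at which a bond breaks.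

In both members two bonds break, C6-C9 and C3-O2. O2-C9 rises to a double bond, and carbon dioxide leaves as one product. C4-C8 drops to a single bond. C6-C4 rises to a double bond, and C8-C3 rises to a double bond. The other product is a six-membered carbocycle, a cyclohexadiene with two conjugated ring double bonds. Its two adjacent saturated carbons bear the formyl group and, according to the member, the phenyl group or the chlorine atom.

The numbers compared are electronic energies in the gas phase; gaps of 1.0 kcal/mol or less are left uncalled; the energies at both levels rest on the geometries optimised at B3LYP-D3(BJ)/def2-SVP; for either member a barrier is the height above the reactant at its lowest located minimum.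

The phenyl member's barrier stands at 30.5 kcal/mol and the chloro member's at 31.5 kcal/mol at B3LYP-D3(BJ)/def2-SVP; the gap, 1.0 kcal/mol, is too close to call.

At ωB97M-V/def2-TZVP, the phenyl member has a barrier of 37.6 kcal/mol and the chloro member one of 38.7 kcal/mol, a gap of 1.1 kcal/mol with the phenyl member as the lower.

Set against B3LYP-D3(BJ)/def2-SVP, ωB97M-V/def2-TZVP moves the phenyl member's barrier by +7.1 kcal/mol and the chloro member's by +7.2 kcal/mol; the gap, the chloro member's barrier less the phenyl member's, goes from +1.0 kcal/mol to +1.1 kcal/mol: a move of 0.1 kcal/mol.

Across 115 counted pairs of 117 reactions in this class, a gap moves by 0.2 kcal/mol in the median where a barrier moves by 7.0 kcal/mol (sizes alone), and by 0.4 kcal/mol or less in eight pairs of ten; 26 of the pairs have a gap that is called at B3LYP-D3(BJ)/def2-SVP: at ωB97M-V/def2-TZVP the order is kept in 19 of these, turned round in none and too close to call in 7; the class's count takes in this pair too.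

For a further pair of this class, take the gap at B3LYP-D3(BJ)/def2-SVP as the estimate of the gap at ωB97M-V/def2-TZVP, usually to within 0.4 kcal/mol; the barriers themselves move at least twice as far: 7.0 kcal/mol in the median against 0.2 kcal/mol; the 0.4 kcal/mol comes from the spread of the gaps' moves and says nothing of the error of either level.

For this pair the gap's move is 0.1 kcal/mol: within the 0.4 kcal/mol that covers eight cases of ten; and an order that cannot be called at B3LYP-D3(BJ)/def2-SVP is called at ωB97M-V/def2-TZVP: the lower barrier is the phenyl member's.

How often such an estimate holds was counted on some computed cases of the class; for further cases it may hold less often.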